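Start with the two molecules as drawn: `Br[c:5]1[cH:3][cH:7]o[cH:9]1` and `O=C/[CH:1]=[CH:6]/c1ccco1`. What sits where? The bromine compound is a five-membered ring in which bromine stands on C5 and the ring oxygen is bonded to both C7 and C9. C9 is bonded directly to C5, while C7 is bonded to C3, and C3 to C5. In the other molecule, C1 and C6 share a double bond. C1 carries the formyl group and C6 carries a furan ring.

What has to happen? C7 and C9 each take up a new bond, one to C1 and one to C6, and you can pair those atoms in two ways. Here is the para pairing: `Br[c:5]1[cH:3][cH:7]o[cH:9]1.O=C/[CH:1]=[CH:6]/c1ccco1>>O=C[C@@H:1]1[C@H:7]2O[C@H:9]([C:5](Br)=[CH:3]2)[C@H:6]1c1ccco1`. In it, C7-C1 and C9-C6 form. Here is the meta pairing: `Br[c:5]1[cH:3][cH:7]o[cH:9]1.O=C/[CH:1]=[CH:6]/c1ccco1>>O=C[C@H:1]1[C@H:9]2O[C@H:7]([CH:3]=[C:5]2Br)[C@@H:6]1c1ccco1`. In this one, C7-C6 and C9-C1 form. Either way, C7-C3 and C5-C9 drop to single bonds, C3-C5 rises to a double bond, and C1-C6 drops to a single bond.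

Each pairing also comes in an endo and an exo form. That makes four paths: endo para and exo meta, drawn above, then exo para, ending at `O=C[C@@H]1[C@@H](c2ccco2)[C@@H]2O[C@H]1C=C2Br`, and endo meta, ending at `O=C[C@@H]1[C@@H](c2ccco2)[C@@H]2C=C(Br)[C@H]1O2`. On all four, the reacting atoms form a ring of six atoms at the transition state.

So what do you want to know? How far has each new bond come at its transition state? How high is each barrier, counted from the same separated molecules? You need two yardsticks for the bonds, length and bond order. By bond order is meant the Wiberg bond order in the IAO basis, at B3LYP-D3(BJ)/def2-SVP.

Take the para pairing in its endo form, where the optimised structure has C7-C1 at 2.29 Å and C9-C6 at 1.93 Å at the transition state of the endo para path. How far have those bonds come? On average the two forming bonds stand at 48% of their change in bond order. Now turn to the meta pairing in its exo form. The computed structure has C7-C6 at 2.06 Å and C9-C1 at 2.11 Å at the transition state of the exo meta path, and on average the two forming bonds stand at 49% of their change in bond order. Next, the para pairing in its exo form, with C7-C1 at 2.19 Å and C9-C6 at 2.00 Å at the transition state of the exo para path. There, on average the two forming bonds stand at 48% of their change in bond order. Finally, the meta pairing in its endo form shows C7-C6 at 1.94 Å and C9-C1 at 2.26 Å at the transition state of the endo meta path, and on average the two forming bonds stand at 48% of their change in bond order.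

Now for the heights. Unless something else is named, an energy here is an electronic energy at ωB97M-V/def2-TZVP on geometries from B3LYP-D3(BJ)/def2-SVP in the gas phase and a barrier is counted from the separated molecules. In rising order of the barrier in electronic energy above the separated molecules at ωB97M-V/def2-TZVP//B3LYP-D3(BJ)/def2-SVP in the gas phase: the endo para path, 19.7 kcal/mol, and the exo meta path, 19.7 kcal/mol, and the exo para path, 19.9 kcal/mol, and the endo meta path, 20.7 kcal/mol, about the same. Set the endo para and exo meta paths side by side, and the barrier in electronic energy above the separated molecules at ωB97M-V/def2-TZVP//B3LYP-D3(BJ)/def2-SVP in the gas phase of the endo para path and that of the exo meta path lie 0.0 kcal/mol apart, which counts as about the same. Do the same for the endo para and exo para paths, and the barrier in electronic energy above the separated molecules at ωB97M-V/def2-TZVP//B3LYP-D3(BJ)/def2-SVP in the gas phase of the endo para path and that of the exo para path lie 0.2 kcal/mol apart, which counts as about the same. Across the four paths, the calculation comes to a range of 1.0 kcal/mol between the lowest and the highest value of the barrier in electronic energy above the separated molecules at ωB97M-V/def2-TZVP//B3LYP-D3(BJ)/def2-SVP in the gas phase in the series. Can you name a winner? The endo para path and the exo meta path lie too close to name a winner.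

Now look at the transition states themselves. Where does each one stand along its path? The transition state is central in all four paths. How evenly do the two new bonds form on each path? In rising order of the synchronicity at the transition state: the endo para path, 0.78, and the endo meta path, 0.82, about the same; the exo para path, 0.88; the exo meta path, 0.95. And which new bond has come further on the endo para path? At the transition state of the endo para path, C9-C6 is further along than C7-C1.

Finally, how do the two sides of each reaction compare in energy? The endo para path has a reaction energy on the endo para path of -9.2 kcal/mol in electronic energy between the separate, relaxed molecules of the two sides at ωB97M-V/def2-TZVP//B3LYP-D3(BJ)/def2-SVP in the gas phase. The exo meta path has a reaction energy on the exo meta path of -10.3 kcal/mol in electronic energy between the separate, relaxed molecules of the two sides at ωB97M-V/def2-TZVP//B3LYP-D3(BJ)/def2-SVP in the gas phase. The exo para path shows a reaction energy on the exo para path of -10.2 kcal/mol in electronic energy between the separate, relaxed molecules of the two sides at ωB97M-V/def2-TZVP//B3LYP-D3(BJ)/def2-SVP in the gas phase. The endo meta path comes to a reaction energy on the endo meta path of -9.0 kcal/mol in electronic energy between the separate, relaxed molecules of the two sides at ωB97M-V/def2-TZVP//B3LYP-D3(BJ)/def2-SVP in the gas phase.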